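`C/C(N)=[C:5](\[C-:9]=[NH2+:4])[CH3:7]`

Question: for the shift of the methyl carbon C7 from C5 to C9 in `C/C(N)=[C:5](\[C-:9]=[NH2+:4])[CH3:7]>>CC(N)=[C:5]=[C:9]([NH2:4])[CH3:7]`, what would one forecast from the structures alone, what does the calculation give, and how do the two compare?

The forecaster could see the two drawn structures, the list of bonds that change, and the level and medium; it could see none of the calculated values. As drawn, the reactant `C/C(N)=[C:5](/[CH3:7])[C-:9]=[NH2+:4]` has a formal negative charge on C9 and a formal positive charge on N4, and the methyl carbon C7 is bonded to C5. In the product `CC(N)=[C:5]=[C:9]([CH3:7])[NH2:4]` there are no formal charges, and C7 is bonded to C9. Between the two pictures C7-C5 breaks and C7-C9 forms. The three atoms C5, C7 and C9 make up the three-membered ring of the transition state.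

The forecaster reasoned that a saturated carbon would have to migrate with its bonding pair toward a centre that carries negative charge, and it thought such a shift should be intrinsically difficult. The forecaster pictured the methyl group bridging the two carbons with only a weak delocalised orbital to bind it, and it expected the alkene part to have to twist toward the allene geometry as well. The forecaster thought that the amino groups should help by spreading the developing charges, and that the positively charged nitrogen should make C9 a milder carbanion than a bare one. From these two sides the forecaster inferred its value for the barrier. For the geometry the forecaster pictured an almost symmetric bridge, with the breaking bond expected to be stretched and the forming bond expected to be a little longer than it. Because of that symmetry the forecaster judged that the transition state should be central.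

Now the calculation, geometry first. The saddle point shows lengths of 1.93 Å for C7-C5 and 1.88 Å for C7-C9 at the transition state. To ask how much bonding remains in the bridge, one definition is needed: by bond order is meant the Wiberg bond order in the IAO basis, by charge the IAO charge, at B3LYP-D3(BJ)/def2-SVP on the data set's geometries. The calculation gives a bond order of 0.47 for C7-C5 at the transition state and a bond order of 0.51 for C7-C9. On the shares of change: C7-C5 has made 53% of its change in bond order, and C7-C9 has made 50% of its change in bond order. At the transition state, C7-C5 and C7-C9 are about equally far along. The two bonds that flank the bridge are described by a bond order of 1.27 for C9-N4 at the transition state and a bond order of 1.53 for C9-C5. The migrating carbon appears as C7 with a charge of -0.35 e.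

The next question is how high the saddle point stands, and for that a convention is needed: the level is B3LYP-D3/TZVP in the gas phase and the energies are given in electronic energy, unless something else is named; a barrier is counted from the reactant as the data set optimised it on its own. The RGD1 data set reports no path followed from this saddle point at a DFT level; it assigned the saddle point to this reaction with a trained classifier; the energies, at B3LYP-D3/TZVP, are the set's own, and the bond orders and charges are ours, at B3LYP-D3(BJ)/def2-SVP on the set's geometries. The data set lists this step in the opposite direction: the side told here as the reactant is the one that it lists as the product, and the barrier told here is counted from the data set's own energies of the saddle point and of that side. For the methyl shift the calculation gives a barrier of 58.8 kcal/mol in electronic energy at B3LYP-D3/TZVP in the gas phase (above the reactant as the data set optimised it on its own). For the balance between the two sides it gives a -11.1 kcal/mol reaction energy in electronic energy at B3LYP-D3/TZVP in the gas phase (between the molecules of the two sides, each as the data set optimised it on its own). For the back reaction it gives a reverse barrier in electronic energy at B3LYP-D3/TZVP in the gas phase (above the product as the data set optimised it on its own) that comes to 69.9 kcal/mol.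

The verdicts come item by item. On the breaking bond: the blind forecast of 1.90 Å for C7-C5 at the transition state came out 0.03 Å too short, which counts as a hit. On the forming bond: the forecast of 1.95 Å for C7-C9 came out 0.07 Å too long, which counts as a hit. On the position of the saddle point: the blind forecast that the transition state would be central holds: this is a central transition state. On the barrier: the blind forecast of 35.0 kcal/mol for the barrier in electronic energy at B3LYP-D3/TZVP in the gas phase (above the reactant as the data set optimised it on its own) came out 23.8 kcal/mol too low.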